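Exam question: how far along its path does the saddle point of this step lie, and where does that stand among the steps of its class?

In the step as drawn, `Fc1cc(F)cc([C:2]2=[C:8](C(F)(F)F)[C@H:7]3CC[C@@H:4]2[C:5]3=[O:3])c1>>[O+:3]#[C-:5].Fc1cc(F)cc([C:2]2=[CH:4]CC[CH:7]=[C:8]2C(F)(F)F)c1`, C2 carries a difluorophenyl group, with its two fluorines meta to the point of attachment, and C8 carries a trifluoromethyl group. C2 and C8 are joined by a double bond. C4 stands next to C2 and C7 stands next to C8; each of these two atoms carries one hydrogen and one methylene carbon. C5 is bonded to C4 and C7, and its remaining partner is the carbonyl oxygen O3.

The step drawn here, read from left to right, is a cheletropic loss of carbon monoxide from a cyclic ketone to a diene.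

The reactant is a bicyclic ketone: C2, C8, C7, C4 and the two methylene carbons make up a six-membered ring, and C5 links C4 and C7 as a one-atom bridge. The groups on C2 and C8 differ, so C4-C5 and C7-C5 are distinct bonds in the drawn structure: C4 is the neighbour of the carbon with the aryl group, and C7 is the neighbour of the carbon with the trifluoromethyl group. The products are carbon monoxide, `[C-:5]#[O+:3]`, made of C5 and O3, and the diene `Fc1cc(F)cc(C2=CCCC=C2C(F)(F)F)c1`.

Two bonds break, C4-C5 and C7-C5, and C5 departs with O3 as its one partner. No pair of atoms that is unbonded in the reactant becomes bonded in the products. C4-C2 rises to a double bond and C8-C7 rises to a double bond, while C2-C8 drops to a single bond. The double bond C5-O3 of the ketone is drawn as a triple bond in carbon monoxide, with a formal plus on O3 and a formal minus on C5. In the diene, C4, C2, C8 and C7 form a chain of alternating double, single and double bonds. The difluorophenyl group stays on C2 and the trifluoromethyl group stays on C8, so both groups stand on the inner carbons of that chain, and C4 and C7, each with its one hydrogen, are its outer carbons. The two methylene carbons still link C4 and C7.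

Counted from the minimum at the reactant end of the path, the energies are electronic, at B3LYP-D3(BJ)/def2-SVP in the gas phase; how far a bond has come is measured by the share made of its change in Wiberg bond order from end to end of the path. The barrier comes to 35.9 kcal/mol, the reaction energy to +8.5 kcal/mol. At the saddle point C4-C5 measures 2.13 Å (bond order 0.38) and C7-C5 measures 2.09 Å (bond order 0.40).

The 333 steps of its class, computed alike, have a median of 58% for how far the two breaking bonds have come at the saddle point, and eight of ten lie between 56% and 60%; here it is 58% on the mean: this step lies inside that span. These steps split at their median reaction energy, +28.4 kcal/mol: the less uphill half has its saddle points at a median of 57%, the other half at 58%: within a point of each other: in this class the two halves do not part; this step is of the less uphill half. Beside two other classes computed alike, from the most downhill on, each with its median reaction energy and the median of how far the bonds have come at its saddle points: 67 steps of the kind a diimide reduction of an alkyne: -89.5 kcal/mol, 15%; 43 steps of the kind a retro-Diels-Alder loss of an alkene from a bicyclooctadiene to an arene: -10.3 kcal/mol, 50%; this step's own class, 333 steps: +28.4 kcal/mol, 58%. Eight of ten or more of the steps of this step's class keep within 2 points of its median; allow for as much on a next step of the class.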